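`C[C:8](=O)[N:7](C)/[CH:1]=[C:5](\C)O`

On the nitrogen N7 of the reactant sit a methyl group and an acetyl group, whose carbonyl carbon is C8; N7 also carries the alkene carbon C1, which bears one hydrogen, and the double bond runs from C1 to C5, which bears a methyl group and a hydroxyl group: `C[C:8](=O)[N:7](C)/[CH:1]=[C:5](\C)O>>C[C:8](=O)[C@H:1]1[C@:5](C)(O)[N:7]1C`. The class of this step gathers steps that start from one molecule, drawn from two public data sets and recomputed alike, in each of which, as here, a carbon-carbon bond forms, a carbon-nitrogen bond forms, a carbon-nitrogen bond breaks and a carbon-carbon double bond becomes a single bond. In the steps of one class the same bonds change and the same ones share an atom; the members have at most 10 non-hydrogen atoms.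

The reactant is an enol, and its nitrogen is an amide nitrogen attached directly to the far end of the enol double bond. The N7-C8 bond breaks, and the acetyl group leaves the nitrogen. The C8-C1 bond forms, and the acetyl group stands on the alkene carbon that bears the hydrogen. The N7-C5 bond forms, joining the nitrogen to the carbon that bears the hydroxyl group. C5-C1 drops to a single bond. New in the product `C[C:8](=O)[C@@H:1]1[N:7](C)[C@@:5]1(C)O` is an aziridine, a three-membered ring of N7, C1 and C5. C1 now bears the acetyl group and a hydrogen, and C5 bears a methyl group and a hydroxyl group as a ring carbon. The acetyl carbonyl, an amide carbonyl in the reactant, is a ketone carbonyl in the product. Both ring carbons are drawn as stereocentres.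

The geometries come from B3LYP-D3(BJ)/def2-SVP; the barriers, electronic energies in the gas phase, count from the minimum at the reactant end of the path. 81.7 kcal/mol at B3LYP/def2-SVP, 81.5 kcal/mol at B3LYP-D3(BJ)/def2-SVP: this step's barrier moves by -0.2 kcal/mol between the two. Eight of ten of the 182 steps of its class computed alike show a move between -1.8 kcal/mol and +0.2 kcal/mol, with a median of -0.7 kcal/mol: this step lies inside that span. Here the allowance outweighs the class's median move, -0.7 kcal/mol; for a next step computed alike expect the barrier at B3LYP-D3(BJ)/def2-SVP within 1.1 kcal/mol of its barrier at B3LYP/def2-SVP plus the class's median: in the class itself that held for eight of ten or more of the steps. Left as it stands, this step's 81.7 kcal/mol at B3LYP/def2-SVP lies 0.2 kcal/mol from its barrier at B3LYP-D3(BJ)/def2-SVP; the class's median added gives a sum of 81.0 kcal/mol, 0.5 kcal/mol away: within the allowance; for this one step adding the median widens the miss. This step is itself among the 182 steps counted.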